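`N#Cc1cccc([N:5]2[CH2:7][C:6]2(C#N)C#N)c1`

Which bonds have to be made and which broken, and between which of N5, C6 and C7? Start with the reaction as drawn: `N#Cc1cccc([N:5]2[CH2:7][C:6]2(C#N)C#N)c1>>N#Cc1cccc([N+:5](=[CH2:7])[C-:6](C#N)C#N)c1`. The step drawn here, read from left to right, is a ring opening of an aziridine to an azomethine ylide.

Take the reactant apart. You have a three-membered ring built from one nitrogen and two carbons: N5, C6 and C7. What does each ring atom carry? N5 bears an aryl group, a benzene ring with a cyano group in the meta position, and N5 has no hydrogen. C7 is a methylene carbon with two hydrogens. C6 carries two cyano groups and has no hydrogen, and that gives you three cyano groups in the molecule.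

Now, what has to change? One ring bond goes: C6-C7 breaks. That is the carbon-carbon bond of the ring, and with it the ring is gone. Does anything form between atoms that were apart? No, the drawing shows no new connection. What you do see is a change of order: N5-C7 rises to a double bond. Does any atom enter or leave? No, one molecule goes in and one comes out, with the same atoms, and the product is an isomer of the reactant.

What is new in the product, then? It is an open chain in which C7 is a methylene end doubly bonded to N5. N5 now bears a formal positive charge, and C6, still attached to N5 and still holding its two cyano groups, bears a formal negative charge. The molecule as a whole stays neutral.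

Geometries from B3LYP-D3(BJ)/def2-SVP; on them electronic energies in the gas phase, barriers from the reactant at its lowest located minimum. At B3LYP-D3(BJ)/def2-SVP this step's barrier is 25.2 kcal/mol, at ωB97M-V/def2-TZVP 33.4 kcal/mol: a move by +8.2 kcal/mol. Eight of ten of the 57 steps of its class computed alike show a move between +7.3 kcal/mol and +8.3 kcal/mol, with a median of +8.1 kcal/mol: this step lies inside that span. A next step of this class computed alike: its barrier at B3LYP-D3(BJ)/def2-SVP plus the class's median, give or take 0.8 kcal/mol, is what to expect at ωB97M-V/def2-TZVP: it held in eight of ten or more of these steps. This step's own sum, 33.3 kcal/mol, misses its barrier at ωB97M-V/def2-TZVP by 0.1 kcal/mol: within the allowance.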